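`CO/[CH:2]=[CH:1]/[CH:4]=[CH2:8].O=C1C=CC(=O)[CH:9]=[C:3]1Br`

The reacting double bond of the quinone `O=C1C=CC(=O)[C:3](Br)=[CH:9]1` joins C3, which bears the bromine, to C9, which bears a hydrogen, and each of these two carbons is bonded to a carbonyl carbon of the ring. The diene that meets it carries one group on its terminal carbon C2, while its other terminal carbon, C8, is a bare methylene end. That group differs from member to member: the methoxy member `C=C/C=C/OC`, the trifluoromethyl member `C=C/C=C/C(F)(F)F`, the methyl member `C=C/C=C/C` and the fluoro member `C=C/C=C/F`. The quinone stays the same throughout. For the methoxy member the whole reaction, with labels on the reacting atoms, is drawn as `CO/[CH:2]=[CH:1]/[CH:4]=[CH2:8].O=C1C=CC(=O)[CH:9]=[C:3]1Br>>CO[C@@H:2]1[CH:1]=[CH:4][CH2:8][C@H:9]2C(=O)C=CC(=O)[C@@:3]12Br`.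

Two bonds form in every member, C8-C9 and C2-C3, and a new six-membered ring closes with them. In the same step C1-C2 drops to a single bond, C8-C4 drops to a single bond and C9-C3 drops to a single bond, while C4-C1 gains double-bond character. At the transition state the reacting atoms form a ring of six atoms in all four members. The varied group sits directly on a reacting atom, C2, and C2 is the carbon that bonds to C3, so in each product the varied group and the bromine stand on neighbouring ring carbons. The members fall into two pairs as drawn. In the methoxy and fluoro members C2 carries oxygen or fluorine directly; in the trifluoromethyl and methyl members C2 carries a carbon, which bears three fluorines or three hydrogens.

From these structures the forecaster reasoned that the group on C2 would set the order of the barriers through its effect on the highest occupied orbital of the diene. The forecaster expected the methoxy group to donate best and to give the lowest barrier. The methyl group should donate more weakly and should come second. The forecaster judged that the inductive pull and the lone-pair donation of fluorine would nearly cancel and would leave it third. The trifluoromethyl group should only withdraw, and it should give the highest barrier of the four.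

The barriers come next, and they need a convention. For what follows, unless something else is named, an energy here is an electronic energy at ωB97M-V/def2-TZVP on geometries from B3LYP-D3(BJ)/def2-SVP in the gas phase, and a barrier is counted from the separated molecules. The members are compared by their exo transition states, and the endo ones are left out. The blind forecast that the barriers would rise in the order the methoxy member, the methyl member, the fluoro member and the trifluoromethyl member holds: in rising order of the barrier in electronic energy above the separated molecules at ωB97M-V/def2-TZVP//B3LYP-D3(BJ)/def2-SVP in the gas phase: the methoxy member, 13.2 kcal/mol; the methyl member, 14.5 kcal/mol; the fluoro member, 17.0 kcal/mol; the trifluoromethyl member, 20.0 kcal/mol. For the whole series the calculation finds a range of 6.8 kcal/mol between the lowest and the highest value of the barrier in electronic energy above the separated molecules at ωB97M-V/def2-TZVP//B3LYP-D3(BJ)/def2-SVP in the gas phase in the series. With the functional of the geometries the series spans a range of 7.2 kcal/mol between the lowest and the highest value of the barrier in electronic energy above the separated molecules at B3LYP-D3(BJ)/def2-SVP in the gas phase in the series.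

Which other quantity moves along with these barriers from member to member? The reaction energy is the first candidate. In rising order of the reaction energy in electronic energy between the separate, relaxed molecules of the two sides at ωB97M-V/def2-TZVP//B3LYP-D3(BJ)/def2-SVP in the gas phase: the fluoro member, -44.7 kcal/mol; the methyl member, -43.2 kcal/mol; the trifluoromethyl member, -41.8 kcal/mol; the methoxy member, -39.5 kcal/mol. Does the reaction energy go along with the barrier here? Among the four members, in four of the six pairs that differ in both, the lower barrier in electronic energy above the separated molecules at ωB97M-V/def2-TZVP//B3LYP-D3(BJ)/def2-SVP in the gas phase goes with the higher reaction energy between the separate, relaxed molecules of the two sides, in the other two with the lower: the two do not go one way together. The charges are IAO charges and the bond orders are of Wiberg's kind, in the IAO basis, at B3LYP-D3(BJ)/def2-SVP. The next quantity is how far each new bond has come at the transition state. The transition state is early in all four members. For C2-C3, in rising order of the share of its change in bond order that C2-C3 has made at the transition state: the methoxy member, 16%, and the methyl member, 19%, about the same; the fluoro member, 27%, and the trifluoromethyl member, 28%, about the same. The partner bond C8-C9 is given member by member. C8-C9 has made 52% of its change in bond order at the transition state of the methoxy member, and C8-C9 has made 47% of its change in bond order at the transition state of the trifluoromethyl member. C8-C9 has made 51% of its change in bond order at the transition state of the methyl member, and C8-C9 has made 45% of its change in bond order at the transition state of the fluoro member. Within one member the two new bonds can be set side by side. C8-C9 is further along than C2-C3 at the transition state of the methoxy member, and at the transition state of the fluoro member, C2-C3 is less advanced than C8-C9.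

The charge on C2, the carbon that carries the varied group, comes next. In rising order of the charge on C2 at the transition state: the trifluoromethyl member, -0.18 e; the methyl member, -0.06 e; the methoxy member, 0.12 e; the fluoro member, 0.19 e. Does the charge on C2 go along with the barrier? Among the four members, in four of the six pairs that differ in both, the lower barrier in electronic energy above the separated molecules at ωB97M-V/def2-TZVP//B3LYP-D3(BJ)/def2-SVP in the gas phase goes with the more positive charge on C2 at the transition state, in the other two with the more negative: the two do not go one way together. One length remains: C8-C9 at the transition state. The optimised structures have C8-C9 measuring 1.98 Å at the transition state of the methoxy member and C8-C9 measuring 2.06 Å at the transition state of the trifluoromethyl member. Beside these come C8-C9 measuring 1.98 Å at the transition state of the methyl member and C8-C9 measuring 2.09 Å at the transition state of the fluoro member. Does the barrier go along with the C8-C9 distance at the transition state? Among the four members, in every pair that differs in both, the lower barrier in electronic energy above the separated molecules at ωB97M-V/def2-TZVP//B3LYP-D3(BJ)/def2-SVP in the gas phase goes with the shorter C8-C9 distance at the transition state; in two further pairs the barrier differs though that distance does not.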